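The bonds that have to be made and broken are named here by the atom labels of the reaction `Cl[C:5]#[N+:6][O-:1].CO[C:8]1=[CH:3]CCCC1>>CO[C@:8]12CCCC[C@H:3]1[C:5](Cl)=[N:6][O:1]2`. As drawn, from left to right, this step is a 1,3-dipolar cycloaddition of a nitrile oxide to an alkene. The nitrile oxide is a chain of three atoms, C5, N6 and O1, with chlorine on C5, a triple bond C5-N6, a formal positive charge on N6 and a formal negative charge on O1. The alkene is a cyclohexene whose ring double bond C3-C8 has a methoxy group on C8 and one hydrogen on C3. The new bonds are C5-C3 and O1-C8. No bond is broken outright as drawn: C3-C8 drops to a single bond, and C5-N6 becomes a double bond. The product bears no formal charges. Its new five-membered ring consists of C5, N6, O1, C8 and C3, and shares C3-C8 with the six-membered carbon ring. C8 carries two oxygen atoms, O1 and that of the methoxy group, and the product is drawn with a defined configuration at both C3 and C8. All barriers rest on electronic energies from B3LYP-D3(BJ)/def2-SVP; a solvent model enters by single points alone, on the geometries optimised in the gas phase; each barrier stands above the separated molecules. The barrier of this step is 4.1 kcal/mol in the gas phase, 5.4 kcal/mol in a conductor-like polarizable continuum model of acetonitrile, and the shift is +1.3 kcal/mol. With 1,540 steps of this class counted, this change of medium moves the barrier by +1.6 kcal/mol in the median; +0.8 kcal/mol to +3.0 kcal/mol covers eight of ten steps; this step belongs to those counted and lies within that span. For a further step that belongs to this class, add 1.6 kcal/mol to its barrier in the gas phase to estimate the one in the conductor-like model of acetonitrile; the margin on that is 1.4 kcal/mol, the span's greatest distance from the median; the margin takes up the spread of the shift: how near a continuum model comes to a real solvent is another matter; more than half of the median shift is margin here (1.4 kcal/mol of 1.6 kcal/mol): the direction carries to a further step, the size much less so. Taking this step as the case, 4.1 kcal/mol plus 1.6 kcal/mol is 5.7 kcal/mol; the barrier computed in the conductor-like model of acetonitrile is 5.4 kcal/mol, so that 0.3 kcal/mol lies between the two, inside the margin; with nothing added the gap would be 1.3 kcal/mol.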